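At the reactant end of the path, every bond is still as drawn in the two starting molecules, and the reaction to follow is `CC[CH:1]=[N+:4]=[N-:9].C[C:6]#[C:2]C(F)F>>CC[C@H:1]1[N:4]=[N:9][C:2](C(F)F)=[C:6]1C`. The step drawn here, read from left to right, is a 1,3-dipolar cycloaddition of a diazo compound to an alkyne.

In the diazo compound `CC[CH:1]=[N+:4]=[N-:9]`, C1 carries an ethyl group and one hydrogen and is doubly bonded to N4, which is doubly bonded in turn to the terminal N9. The formal positive charge stands on N4 and the formal negative charge on N9. In the alkyne `C[C:6]#[C:2]C(F)F`, a triple bond joins C6, which bears a methyl group, to C2, which bears the difluoromethyl group. Two bonds form in this step: C1-C6 and N9-C2. C1-C6 links the substituted carbon of the diazo compound to the methyl-bearing alkyne carbon. N9-C2 links the terminal nitrogen to the carbon with the difluoromethyl group. The product `CC[C@H:1]1[N:4]=[N:9][C:2](C(F)F)=[C:6]1C` contains a ring of five atoms and carries no formal charges. Its ring members, in sequence, are C1, N4, N9, C2 and C6. As drawn, C1-N4 drops to a single bond. C6-C2 is a double bond in the product, and N4-N9 is drawn double on both sides. C1 keeps its ethyl group and its hydrogen and is drawn as a stereocentre.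

Energies and bond orders now enter the account. Unless something else is named, an energy here is an electronic energy at B3LYP-D3(BJ)/def2-SVP in the gas phase, and a barrier is counted from the complex of the two partners. The bond orders are of Wiberg's kind, in the IAO basis. The atoms to watch are C1 and C6, and N9 and C2. In the calculation, at 3% of the stretch of the path in which the bonds change the electronic energy at B3LYP-D3(BJ)/def2-SVP in the gas phase is 10.8 kcal/mol above the complex of the two partners, with C1-C6 at 2.64 Å (bond order 0.07), N9-C2 at 2.62 Å (0.06).

Where does the transition state lie? The transition state lies at 32% of the stretch of the path in which the bonds change. Does it come early or late in the bond changes? Judged by how far the bond changes have come at the transition state, 25% on average (under 40% early, over 60% late), the transition state is early; the per cent of the stretch says where it lies on the way, which is another measure. How high does it stand? The calculation gives a barrier in electronic energy above the complex of the two partners at B3LYP-D3(BJ)/def2-SVP in the gas phase that comes to 16.7 kcal/mol. Beside it stands a barrier in electronic energy above the complex of the two partners at ωB97M-V/def2-TZVP//B3LYP-D3(BJ)/def2-SVP in the gas phase that comes to 17.5 kcal/mol. The path runs in one stage.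

Beyond the transition state, C1-C6 and N9-C2 are again the bonds to read. At 48% of the stretch of the path in which the bonds change the electronic energy at B3LYP-D3(BJ)/def2-SVP in the gas phase is 12.1 kcal/mol above the complex of the two partners, with C1-C6 at 2.04 Å (bond order 0.55), N9-C2 at 2.16 Å (0.44). The point at 48% of that stretch is not the path's end: its energy stands 63.7 kcal/mol above the minimum at the product end of the path. For the step as drawn, the computed result is a reaction energy of -51.6 kcal/mol in electronic energy between the minima at the two ends of the path at B3LYP-D3(BJ)/def2-SVP in the gas phase.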